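`[H]/N=[C:6](/[NH:2]N)[C:4](C)(C)[C:9]#N>>C[C:4](C)=[C:6]=N.N#[C:9][NH:2]N` Of the bonds that form or break when the cyano group passes from the quaternary carbon to the hydrazine nitrogen, has the bond between that quaternary carbon and the cyano carbon come furthest at the transition state?

The reactant `[H]/N=[C:6](/[NH:2]N)[C:4](C)(C)[C:9]#N` is an amidine-type carbon bearing an imine nitrogen, a hydrazino group and a dimethyl-substituted carbon with a cyano group. It splits into `C[C:4](C)=[C:6]=N` and `N#[C:9][NH:2]N`: N2-C9 forms, while C4-C9 and N2-C6 break. In the calculation, where the path ends, the product molecules lie side by side in one complex.

In the order reactant end of the path, transition state, product end, the bonds that change have these Wiberg orders (IAO basis, at B3LYP-D3(BJ)/def2-SVP): N2-C9 0.00, 0.91, 1.22; C4-C9 1.02, 0.23, 0.00; N2-C6 1.18, 0.75, 0.00; C4-C6 0.92, 1.27, 1.78. The cyano carbon C9 leaves the dimethyl-bearing carbon C4, and of the bonds that form or break, C4-C9, which breaks, has come furthest at the transition state, 77% of its change in bond order, and N2-C6, which breaks, least, 36%. Over the bonds that form or break (N2-C9, C4-C9 and N2-C6), and not over those that only change their order, the synchronicity at the transition state comes to 0.79; at 1 all of them would have gone through the same share of their change in bond order.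

Atom by atom, the IAO charge, at B3LYP-D3(BJ)/def2-SVP, in e at the reactant end of the path, the transition state, the product end: C9 0.11, 0.13, 0.19; C4 -0.01, -0.16, -0.07; C6 0.24, 0.22, 0.17; N2 -0.24, -0.02, -0.24. N2 is the inner nitrogen of the hydrazino group, bonded as drawn to the amidine carbon C6 and to the terminal amino nitrogen; of the three places it is at the transition state that N2 is most positive: by 0.22 e against the reactant end of the path, by 0.22 e against the product end. C4 is the quaternary carbon with two methyl groups, placed between C6 and the cyano carbon, and among the labelled atoms C4 has become more negative by 0.15 e on the way to the transition state, more than any other. Added up over the changing bonds that end at one atom, the Wiberg orders at the reactant end of the path, at the transition state and at the product end come to: N2 (N2-C9 and N2-C6): 1.18, 1.66, 1.22, highest at the transition state; C4 (C4-C9 and C4-C6): 1.94, 1.50, 1.78, lowest at the transition state. Highest at the transition state, by 0.10 or more against both ends, in 97, neither highest nor lowest by that much in 2, lowest in 1: that is how the sum of the orders of an atom's changing bonds stands in every 100 labelled nitrogen and oxygen atoms, in the steps computed for this set as this one was, that have two or more such bonds and are more positive at the transition state than at either end of the path; N2 is among the 97 with the highest sum at the transition state.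

The four reacting atoms C4, C6, N2 and C9 make up the ring of the transition state, and passing through it costs a 90.6 kcal/mol barrier in electronic energy above the minimum at the reactant end of the path at ωB97M-V/def2-TZVP//B3LYP-D3(BJ)/def2-SVP in the gas phase.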